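Bonds to make and break in `[H]/[N:2]=[C:5](\[OH:9])[C:6](C)=[C:7]=C>>C=[C:7]([OH:9])[C:6](C)=[C:5]=[NH:2]`: O9-C7 has to form, C5-O9 has to break. Sorted by what happens to the bonds, this step stands with steps that start from one molecule, from two public data sets, recomputed at one level, in which likewise a carbon-oxygen bond forms, a carbon-oxygen bond breaks, a carbon-carbon single bond becomes a double bond and a carbon-carbon double bond becomes a single bond. The sorting looks at the changing bonds and at which of them share an atom, at nothing beyond in the molecule; the members hold up to 10 non-hydrogen atoms.

The reactant is one open-chain molecule with no ring as drawn, and it has two ends worth keeping apart. At one end, C5 holds the hydroxyl group on O9, a double bond to N2 and a single bond to C6, and N2 bears one hydrogen. At the other end, C6 bears a methyl group and a double bond to C7, and C7 has a second double bond to a terminal methylene carbon: an allene unit. The hydroxyl group changes carbon. O9 is lost from C5 and bonds to C7, the carbon two bonds along the chain, keeping its hydrogen. C6-C7 drops to a single bond and C5-C6 rises to a double bond. At the saddle point C5, C6, C7 and O9 form a four-membered ring, with N2 outside it. In the product, C5 bears two double bonds, to C6 and to N2, a ketenimine carbon, and C7 bears the hydroxyl group along with its double bond to the methylene carbon, an enol.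

In this class one molecule passes through the saddle point; its barriers here are measured from the minimum at the reactant end of the path, at B3LYP-D3(BJ)/def2-SVP, gas phase, on that level's own geometries and harmonic frequencies. The energy that vibrations keep at absolute zero, the zero-point energy, differs between starting point and saddle point: that difference is added to the electronic barrier. In electronic energy the barrier is 51.9 kcal/mol, with zero-point energy 49.7 kcal/mol: this step's correction comes to -2.2 kcal/mol. 284 of this class's steps give a median correction of -2.5 kcal/mol; their middle four fifths span -3.2 kcal/mol to -1.6 kcal/mol; the step told here lies inside that range. With 2.5 kcal/mol taken off, the electronic barrier met the barrier with zero-point energy within 0.9 kcal/mol in at least four of five counted steps; the same serves for a further step of the class. Here: 51.9 kcal/mol less 2.5 kcal/mol leaves 49.4 kcal/mol, against 49.7 kcal/mol computed: 0.3 kcal/mol apart, inside the margin.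

How often such an estimate holds was counted on some computed cases of the class; for further cases it may hold less often.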